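The bonds to make and break are read off the labelled reaction `COc1ccc([C:9]#[CH:4])cc1.C[S:6][OH:8]>>COc1ccc(/[CH:9]=[CH:4]/[S@:6](C)=[O:8])cc1`: C9-H8 and C4-S6 form, and O8-H8 breaks. The step drawn here, read from left to right, is a syn addition of a sulfenic acid to an alkyne over five centres, giving the vinyl sulfoxide. On the left stand two neutral molecules. The alkyne is para-methoxyphenylacetylene, with the ring attached at C9 and with C4 as the terminal carbon, which carries one hydrogen. Its partner is methanesulfenic acid, in which H8 sits on O8. On the right stands one neutral molecule, the sulfoxide, which holds every atom of the two reactants. The former H8 now sits on C9, the ring-bearing carbon, and S6 sits on C4, the former terminal carbon. C9-C4, drawn triple in the alkyne, is drawn double in the product. O8 carries no hydrogen on the right, and its link to sulfur, drawn single in the acid, is drawn double in the sulfoxide. The drawn alkene has H8 and S6 on the same side of C9-C4, with the ring opposite S6. The sulfur atom, a stereocentre on the right, is drawn with one defined configuration. The class is one in which two molecules become one; both reaction energies are taken between the separate, relaxed molecules of the two sides, the reactant side's energy being taken off the product side's; geometries, harmonic frequencies and energies are all computed at B3LYP-D3(BJ)/def2-SVP in the gas phase. A correction of +2.8 kcal/mol leads from this step's reaction energy of -26.6 kcal/mol in electronic energy to -23.8 kcal/mol with zero-point energy. The correction is a change in zero-point energy, the energy that every vibration keeps even at absolute zero: two molecules end as one, so free motion has turned into further vibrations, and the product side holds more zero-point energy. Over all 22,029 computed steps in which two molecules become one, whatever their class, none larger than 28 non-hydrogen atoms, the corrections centre on a median of +4.5 kcal/mol, with four in five between +3.4 kcal/mol and +5.6 kcal/mol; a step of an unknown class can go by this: add 4.5 kcal/mol to its electronic reaction energy, give or take 1.1 kcal/mol. That margin comes from the classes counted, most of them cycloadditions, and holds less often outside them. For the 289 steps counted in this class alone the correction has a median of +2.9 kcal/mol and spans +2.7 kcal/mol to +3.1 kcal/mol in four cases of five; this step's own correction lies inside that range. Knowing the class sharpens the estimate: add 2.9 kcal/mol to the electronic reaction energy of a further step to reach the one with zero-point energy, margin 0.2 kcal/mol, that range's farthest reach from its median; both margins are on the correction between the two kinds of energy, neither on the level's own error. For this step the count of molecules alone leads to -22.1 kcal/mol, the calculation to -23.8 kcal/mol: a gap of 1.7 kcal/mol, outside the count's margin of 1.1 kcal/mol. The class's rule yields -26.6 kcal/mol plus 2.9 kcal/mol, that is -23.7 kcal/mol, and leaves 0.1 kcal/mol to the computed -23.8 kcal/mol: inside the class's margin of 0.2 kcal/mol; of the two the class's rule lands nearer.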